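As drawn, the nitrile oxide `O=[N+]([O-])c1ccc([C:6]#[N+:7][O-:1])cc1` carries on C6 a benzene ring whose para position bears a nitro group, and the chain C6, N7, O1 ends in a formally negative oxygen beside a formally positive nitrogen. The partner `[CH:8]1=[CH:2]C1` is a three-membered ring in which C2 and C8 share the double bond and are bridged by one methylene group. In the product `O=[N+]([O-])c1ccc([C:6]2=[N:7][O:1][C@@H:8]3C[C@H:2]23)cc1` C6-C2 forms and O1-C8 forms, C6-N7 drops to a double bond, and C2-C8 drops to a single bond. At the transition state the reacting atoms form a ring of five atoms.

The forecaster reasoned that a single transition state would make both new bonds. It reasoned that the small ring's double bond should react more readily than an ordinary alkene, because saturating C2 and C8 would relieve the ring's forced angles. The forecaster thought that the nitro group would help only as a secondary effect. It expected a low barrier and a strongly downhill reaction.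

An energy needs a convention: unless something else is named, an energy here is an electronic energy at ωB97M-V/def2-TZVP on geometries from B3LYP-D3(BJ)/def2-SVP in the gas phase, and a barrier is counted from the separated molecules. For this saddle point the calculation gives a barrier in electronic energy above the separated molecules at ωB97M-V/def2-TZVP//B3LYP-D3(BJ)/def2-SVP in the gas phase that comes to 9.0 kcal/mol. The blind forecast of 6.0 kcal/mol for the barrier in electronic energy above the separated molecules at ωB97M-V/def2-TZVP//B3LYP-D3(BJ)/def2-SVP in the gas phase was 3.0 kcal/mol too low. On the far side of the saddle point lies a -77.1 kcal/mol reaction energy in electronic energy between the separate, relaxed molecules of the two sides at ωB97M-V/def2-TZVP//B3LYP-D3(BJ)/def2-SVP in the gas phase. As for that quantity, the blind forecast of -68.0 kcal/mol for the reaction energy in electronic energy between the separate, relaxed molecules of the two sides at ωB97M-V/def2-TZVP//B3LYP-D3(BJ)/def2-SVP in the gas phase was 9.1 kcal/mol too high.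

The same saddle point can be quoted in other kinds of energy. With the vibrational ground level included, going from electronic energy to electronic energy with zero-point energy at B3LYP-D3(BJ)/def2-SVP in the gas phase moves the barrier, counted from the separated molecules, by 0.8 kcal/mol, which counts as about the same. Next, going from electronic energy to enthalpy at B3LYP-D3(BJ)/def2-SVP in the gas phase moves the barrier, counted from the separated molecules, by 0.3 kcal/mol, which counts as about the same. The free energy of activation is the free energy of the transition state counted against that of the chosen starting point, at a stated temperature and standard state. Here going from electronic energy to free energy (harmonic, 1 atm) at B3LYP-D3(BJ)/def2-SVP in the gas phase raises the barrier, counted from the separated molecules, by 12.0 kcal/mol. With the standard state changed, the computed result is a barrier in free energy (harmonic, 1 M) above the separated molecules at ωB97M-V/def2-TZVP//B3LYP-D3(BJ)/def2-SVP in the gas phase that comes to 19.1 kcal/mol. Treating the low modes differently leaves a barrier in free energy (low modes after Grimme, 1 M) above the separated molecules at ωB97M-V/def2-TZVP//B3LYP-D3(BJ)/def2-SVP in the gas phase that comes to 19.5 kcal/mol.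

There remains the starting point of the count. The two molecules can first form a complex, and from it one finds a barrier in electronic energy above the complex of the two partners at ωB97M-V/def2-TZVP//B3LYP-D3(BJ)/def2-SVP in the gas phase that comes to 12.9 kcal/mol. In free energy the corresponding figure is a barrier in free energy (harmonic, 1 M) above the complex of the two partners at ωB97M-V/def2-TZVP//B3LYP-D3(BJ)/def2-SVP in the gas phase that comes to 16.1 kcal/mol.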